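Look first at what is drawn. In `[CH2:8]=[S+:7][O-:6]` a methylene carbon, C8, is doubly bonded to S7, which carries a positive charge, and S7 is bonded to O6, which carries a negative charge. In `[CH2:3]=[CH:9]C(=O)OC` the alkene has two different ends: C9 bears the ester group, and its neighbour C3 is a methylene end. What has to change? C8-C9 forms, O6-C3 forms, C8-S7 drops to a single bond and C9-C3 drops to a single bond. The product `COC(=O)[C@@H:9]1[CH2:3][O:6][S:7][CH2:8]1` is a ring of five atoms: C9, C8, S7, O6 and C3.

Where was the saddle point found? It was optimised, with the minima on both sides, at B3LYP-D3(BJ)/def2-SVP, and every other level you meet now is a single point on those geometries. At that saddle point the reacting atoms form a ring of five atoms; the approach is endo, and the ester carbonyl group is s-trans to the C9-C3 double bond. How high is the barrier, and how far does its number differ from level to level? Energies are given in electronic energy at B3LYP-D3(BJ)/def2-SVP in the gas phase, unless something else is named, and a barrier is counted from the separated molecules.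

Take the shifts first, one level after another. We begin with a single change of level: going from B3LYP-D3(BJ)/def2-SVP to B3LYP/def2-SVP//B3LYP-D3(BJ)/def2-SVP, in electronic energy in the gas phase, raises the barrier, counted from the separated molecules, by 7.7 kcal/mol. And the next level? going from B3LYP-D3(BJ)/def2-SVP to PBE0-D3(BJ)/def2-SVP//B3LYP-D3(BJ)/def2-SVP, in electronic energy in the gas phase, moves the barrier, counted from the separated molecules, by 0.6 kcal/mol, which counts as about the same. Now its companion with the other basis set: going from B3LYP-D3(BJ)/def2-SVP to PBE0-D3(BJ)/def2-TZVP//B3LYP-D3(BJ)/def2-SVP, in electronic energy in the gas phase, raises the barrier, counted from the separated molecules, by 7.0 kcal/mol. What remains? Two levels of one name, and going from B3LYP-D3(BJ)/def2-SVP to M06-2X/6-31G(d)//B3LYP-D3(BJ)/def2-SVP, in electronic energy in the gas phase, raises the barrier, counted from the separated molecules, by 3.0 kcal/mol. Finally, going from B3LYP-D3(BJ)/def2-SVP to M06-2X/6-311+G(d,p)//B3LYP-D3(BJ)/def2-SVP, in electronic energy in the gas phase, raises the barrier, counted from the separated molecules, by 4.5 kcal/mol.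

So what are the barriers themselves? You start from a barrier of 7.3 kcal/mol in electronic energy above the separated molecules at B3LYP-D3(BJ)/def2-SVP in the gas phase. Next comes a barrier of 14.9 kcal/mol in electronic energy above the separated molecules at B3LYP/def2-SVP//B3LYP-D3(BJ)/def2-SVP in the gas phase. Then you meet a barrier of 6.7 kcal/mol in electronic energy above the separated molecules at PBE0-D3(BJ)/def2-SVP//B3LYP-D3(BJ)/def2-SVP in the gas phase. Beside it stands a barrier of 14.2 kcal/mol in electronic energy above the separated molecules at PBE0-D3(BJ)/def2-TZVP//B3LYP-D3(BJ)/def2-SVP in the gas phase. The calculation then has a barrier of 10.2 kcal/mol in electronic energy above the separated molecules at M06-2X/6-31G(d)//B3LYP-D3(BJ)/def2-SVP in the gas phase. The final entry is a barrier of 11.8 kcal/mol in electronic energy above the separated molecules at M06-2X/6-311+G(d,p)//B3LYP-D3(BJ)/def2-SVP in the gas phase.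

Now the reaction energies, in the same order of levels. You start from a reaction energy in electronic energy between the separate, relaxed molecules of the two sides at B3LYP-D3(BJ)/def2-SVP in the gas phase that comes to -44.0 kcal/mol. Next comes a reaction energy in electronic energy between the separate, relaxed molecules of the two sides at B3LYP/def2-SVP//B3LYP-D3(BJ)/def2-SVP in the gas phase that comes to -37.8 kcal/mol. Then you meet a reaction energy in electronic energy between the separate, relaxed molecules of the two sides at PBE0-D3(BJ)/def2-SVP//B3LYP-D3(BJ)/def2-SVP in the gas phase that comes to -51.6 kcal/mol. Beside it stands a reaction energy in electronic energy between the separate, relaxed molecules of the two sides at PBE0-D3(BJ)/def2-TZVP//B3LYP-D3(BJ)/def2-SVP in the gas phase that comes to -35.3 kcal/mol. The calculation then has a reaction energy in electronic energy between the separate, relaxed molecules of the two sides at M06-2X/6-31G(d)//B3LYP-D3(BJ)/def2-SVP in the gas phase that comes to -52.3 kcal/mol. The final entry is a reaction energy in electronic energy between the separate, relaxed molecules of the two sides at M06-2X/6-311+G(d,p)//B3LYP-D3(BJ)/def2-SVP in the gas phase that comes to -47.2 kcal/mol. Outside that comparison, ωB97M-V/def2-TZVP, which benchmarks usually find more accurate, gives this step a barrier of 18.3 kcal/mol and a reaction energy of -34.6 kcal/mol on the same geometries.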